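`N#C/[CH:7]=[CH:2]/[CH:4]=[CH2:5].CC(=O)/[CH:3]=[CH:1]/Cl`

The ring of six reacting atoms in which the bonds change takes C7, C2, C4 and C5 from one molecule and C3 and C1 from the other: `N#C/[CH:7]=[CH:2]/[CH:4]=[CH2:5].CC(=O)/[CH:3]=[CH:1]/Cl>>CC(=O)[C@H:3]1[C@@H:7](C#N)[CH:2]=[CH:4][CH2:5][C@@H:1]1Cl`. The step drawn here, read from left to right, is a Diels-Alder reaction. The diene on the left is an open chain of four carbons, with double bonds C7-C2 and C4-C5 joined through the single bond C2-C4. Its end C5 is a methylene group, and its other end C7 bears a cyano group. The dienophile has the double bond C1-C3, with an acetyl group on C3 and a chlorine atom on C1. Each of the double bonds C7-C2 and C1-C3 is drawn with its substituents trans. The right side holds a single molecule, a substituted cyclohexene. Two bonds form: C5-C1 joins the methylene end to the chlorine-bearing carbon, and C7-C3 joins the cyano-bearing carbon to the acetyl-bearing carbon. No bond is drawn as breaking outright. C7-C2 drops to a single bond, C5-C4 drops to a single bond, C1-C3 drops to a single bond, and C4-C2 rises to a double bond. In the product, C3, C7 and C1 are stereocentres, each drawn with a defined configuration. Both reaction energies are taken between the separate, relaxed molecules of the two sides, the reactant side's energy being taken off the product side's; the class is one in which two molecules become one; the level is B3LYP-D3(BJ)/def2-SVP in the gas phase, for geometries and harmonic frequencies too; 298.15 K, every species an ideal gas at 1 atm. This step's reaction energy is -39.9 kcal/mol in electronic energy and -20.4 kcal/mol in free energy: a correction of +19.5 kcal/mol. +15.8 kcal/mol is the entropy term by itself: two freely moving molecules have become one, which trades translation and rotation for vibration; the remaining +3.7 kcal/mol of the correction comes from zero-point energy and thermal enthalpy. For the 22,021 computed steps of whatever class in which two molecules become one, the largest with 28 non-hydrogen atoms, the correction has a median of +18.1 kcal/mol, and four in five lie between +16.1 kcal/mol and +19.7 kcal/mol; for a step whose class is not counted, that gives: electronic reaction energy plus 18.1 kcal/mol, margin 2.0 kcal/mol. The margin is too narrow for some kinds of joining, though, whose correction is only about 15 kcal/mol. Among 4,078 counted steps of this class the median correction is +18.9 kcal/mol; +17.3 kcal/mol to +19.7 kcal/mol holds four in five; the step told here stands inside that range. On a further step of the class the estimate of the reaction energy in free energy is its electronic reaction energy plus 18.9 kcal/mol, give or take 1.6 kcal/mol, that range's farthest reach from its median; neither margin says how accurate a reaction energy is at this level: each measures the spread of the correction. On this step the coarser rule gives -21.8 kcal/mol against -20.4 kcal/mol computed: 1.4 kcal/mol apart, inside the coarser rule's margin of 2.0 kcal/mol. With the class's median instead, -39.9 kcal/mol plus 18.9 kcal/mol makes -21.0 kcal/mol, 0.6 kcal/mol away from the computed -20.4 kcal/mol, inside the class's margin of 1.6 kcal/mol; of the two the class's rule lands nearer.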